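`C[C:5](C)=[N:2][NH:9][CH:1](O)[CH3:8]`

Two bonds carry this step as drawn: C1-C8 breaks and C8-C5 forms. The methyl carbon C8 leaves the carbon C1, which also bears the hydroxyl group, and arrives at C5, the carbon that is doubly bonded to N2 in the reactant `C[C:5](C)=[N:2][NH:9][CH:1](O)[CH3:8]`. Between the two carbons stand N9 and N2, so the methyl group passes from one end of a chain of four atoms to the other. In the product `C[C:5](C)(/[N:2]=[NH+:9]\[CH-:1]O)[CH3:8]` the carbon C5 holds three methyl groups, the double bond is drawn between N2 and N9, N9 carries a formal positive charge and C1 a formal negative one. C5-N2 drops to a single bond in the drawing. The whole change reads `C[C:5](C)=[N:2][NH:9][CH:1](O)[CH3:8]>>C[C:5](C)(/[N:2]=[NH+:9]\[CH-:1]O)[CH3:8]`.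

The saddle point and the minima on both sides of it were optimised at B3LYP-D3(BJ)/def2-SVP in the gas phase; every other level discussed below is a single point on those geometries. Two questions are open. How high is the barrier for moving a methyl group between carbons in this way? And how far does that number depend on the level at which it is evaluated?

A convention comes before any number: energies are given in electronic energy at B3LYP-D3(BJ)/def2-SVP in the gas phase, unless something else is named, and a barrier is counted from the minimum at the reactant end of the path. For the methyl transfer the geometry's own level yields a barrier in electronic energy above the minimum at the reactant end of the path at B3LYP-D3(BJ)/def2-SVP in the gas phase that comes to 84.4 kcal/mol. With the dispersion term left out, the single points give a barrier in electronic energy above the minimum at the reactant end of the path at B3LYP/def2-SVP//B3LYP-D3(BJ)/def2-SVP in the gas phase that comes to 87.7 kcal/mol. The next level in the series returns a barrier in electronic energy above the minimum at the reactant end of the path at M06-2X/def2-TZVP//B3LYP-D3(BJ)/def2-SVP in the gas phase that comes to 88.4 kcal/mol. The last one delivers a barrier in electronic energy above the minimum at the reactant end of the path at ωB97M-V/def2-TZVP//B3LYP-D3(BJ)/def2-SVP in the gas phase that comes to 87.6 kcal/mol.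

The reaction energies are treated apart, in the same order of levels. Between `CC(C)=NNC(C)O` and `CC(C)(C)/N=[NH+]\[CH-]O` the calculation finds a reaction energy in electronic energy between the minima at the two ends of the path at B3LYP-D3(BJ)/def2-SVP in the gas phase that comes to 32.2 kcal/mol. Removing the dispersion term leaves a reaction energy in electronic energy between the minima at the two ends of the path at B3LYP/def2-SVP//B3LYP-D3(BJ)/def2-SVP in the gas phase that comes to 34.2 kcal/mol. Then come a reaction energy in electronic energy between the minima at the two ends of the path at M06-2X/def2-TZVP//B3LYP-D3(BJ)/def2-SVP in the gas phase that comes to 34.5 kcal/mol and a reaction energy in electronic energy between the minima at the two ends of the path at ωB97M-V/def2-TZVP//B3LYP-D3(BJ)/def2-SVP in the gas phase that comes to 35.5 kcal/mol.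

What remains is the size of each shift against the level of the geometries, for this one saddle point and for nothing beyond it. As to the dispersion term, at B3LYP-D3(BJ)/def2-SVP, in electronic energy, the D3(BJ) dispersion term lowers the barrier, counted from the minimum at the reactant end of the path, by 3.2 kcal/mol. For the two other levels the shifts are these: going from B3LYP-D3(BJ)/def2-SVP to M06-2X/def2-TZVP//B3LYP-D3(BJ)/def2-SVP, in electronic energy in the gas phase, raises the barrier, counted from the minimum at the reactant end of the path, by 4.0 kcal/mol, and going from B3LYP-D3(BJ)/def2-SVP to ωB97M-V/def2-TZVP//B3LYP-D3(BJ)/def2-SVP, in electronic energy in the gas phase, raises the barrier, counted from the minimum at the reactant end of the path, by 3.2 kcal/mol.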